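Two bonds are at stake in `c1coc([C:5]2=[CH:8][CH:3]=[CH:6][C@H:1]2[SiH3:4])n1>>c1coc([C:5]2=[CH:1][C@H:6]([SiH3:4])[CH:3]=[CH:8]2)n1`: Si4-C6 forms and Si4-C1 breaks. The silyl group starts on C1, the ring carbon that carries a hydrogen and no double bond, and it ends on C6, which is bonded directly to C1 in the five-membered ring.

What else has to change in that ring? In the reactant, C5 and C8 share a double bond, and so do C3 and C6. In the product, C8-C5 drops to a single bond and C6-C3 drops to a single bond, while C1-C5 rises to a double bond and C3-C8 rises to a double bond. The oxazole ring stays on C5, and its own bonds are drawn alike on both sides.

As drawn, from left to right, this step is a [1,5]-sigmatropic shift of a silyl group around a cyclopentadiene ring.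

On which structures do the energies rest? The saddle point and the minima on both sides were optimised at B3LYP-D3(BJ)/def2-SVP in the gas phase. Every other level named here is a single point on those geometries. Two questions stay open: how far does the barrier differ from level to level, and how far does the reaction energy? Here, energies are given in electronic energy at B3LYP-D3(BJ)/def2-SVP in the gas phase and a barrier is counted from the reactant at its lowest located minimum, unless something else is named.

What does the dispersion term do to the barrier, with the basis set left as it is? At B3LYP-D3(BJ)/def2-SVP, in electronic energy, the D3(BJ) dispersion term moves the barrier, counted from the reactant at its lowest located minimum, by 0.3 kcal/mol: the two values count as about the same.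

Three levels remain, and each meets the same question in turn: what does going to it do to the barrier? From B3LYP-D3(BJ)/def2-SVP to M06-2X/def2-TZVP//B3LYP-D3(BJ)/def2-SVP the barrier, counted from the reactant at its lowest located minimum, falls by 3.1 kcal/mol; both barriers are in electronic energy in the gas phase. For the second of them, from B3LYP-D3(BJ)/def2-SVP to PBE0-D3(BJ)/def2-TZVP//B3LYP-D3(BJ)/def2-SVP the barrier, counted from the reactant at its lowest located minimum, falls by 3.5 kcal/mol; both barriers are in electronic energy in the gas phase. For the third, from B3LYP-D3(BJ)/def2-SVP to ωB97X-D/def2-TZVP//B3LYP-D3(BJ)/def2-SVP the barrier, counted from the reactant at its lowest located minimum, falls by 1.3 kcal/mol; both barriers are in electronic energy in the gas phase.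

With the shifts told, what are the barriers themselves, level by level? Keeping the structures of the saddle point and of the minima on both sides as B3LYP-D3(BJ)/def2-SVP gave them, the barrier in electronic energy above the reactant at its lowest located minimum in the gas phase is 15.4 kcal/mol at B3LYP-D3(BJ)/def2-SVP, 15.1 kcal/mol at B3LYP/def2-SVP, 12.3 kcal/mol at M06-2X/def2-TZVP, 11.9 kcal/mol at PBE0-D3(BJ)/def2-TZVP and 14.1 kcal/mol at ωB97X-D/def2-TZVP.

Reactant and product differ in where the silyl group stands and in where the two ring double bonds lie. How far apart are these two ends of the path in energy? The calculation gives a reaction energy of 2.2 kcal/mol at B3LYP-D3(BJ)/def2-SVP in the gas phase, in electronic energy, between the reactant and the product, each at its lowest located minimum. Beside it stands a reaction energy of 1.3 kcal/mol at B3LYP/def2-SVP//B3LYP-D3(BJ)/def2-SVP in the gas phase, in electronic energy, between the reactant and the product, each at its lowest located minimum. Then come a reaction energy of 1.4 kcal/mol at M06-2X/def2-TZVP//B3LYP-D3(BJ)/def2-SVP in the gas phase, in electronic energy, between the reactant and the product, each at its lowest located minimum and a reaction energy of 1.6 kcal/mol at PBE0-D3(BJ)/def2-TZVP//B3LYP-D3(BJ)/def2-SVP in the gas phase, in electronic energy, between the reactant and the product, each at its lowest located minimum. The remaining value is a reaction energy of 1.3 kcal/mol at ωB97X-D/def2-TZVP//B3LYP-D3(BJ)/def2-SVP in the gas phase, in electronic energy, between the reactant and the product, each at its lowest located minimum.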